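`CC(=O)[CH:1]=[N+:2]=[N-:8].COC(=O)[C:3]#[N:7]`

An acetyl group on C1 and a methyl ester group on C3 are the groups beside the reacting atoms in `CC(=O)[CH:1]=[N+:2]=[N-:8].COC(=O)[C:3]#[N:7]>>COC(=O)[C:3]1=[N:7][N:8]=[N:2][C@H:1]1C(C)=O`. As drawn, from left to right, this step is a 1,3-dipolar cycloaddition of a diazo compound to a nitrile.

The diazo partner is diazoacetone, with a chain of three atoms, C1, N2 and N8. C1 carries one hydrogen and the acetyl group, N2 carries the formal positive charge, and N8, the terminal nitrogen, carries the formal negative charge. As drawn, a double bond joins C1 to N2 and another joins N2 to N8. The nitrile partner is methyl cyanoformate. A triple bond joins C3 to N7, and the other neighbour of C3 is the carbonyl carbon of the ester group. N7 is a terminal atom and bears no substituent. The carbonyl carbon of the acetyl group is likewise bonded directly to C1, so each of the two carbons that meet has a carbonyl group attached.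

Two bonds form: C1-C3 joins the two carbons, and N8-N7 joins the two nitrogen ends. C1-N2 drops to a single bond. C3-N7 goes from a triple bond to a double bond. N2-N8 is drawn as a double bond on both sides of the equation, and the drawn product has no formal charges. What is new in the product is a five-membered ring of two carbons and three nitrogens. C1 now bears its hydrogen, the acetyl group, N2 and C3, and it is a stereocentre, drawn with one configuration. C3 keeps the ester group.

Counted from the separated molecules: electronic energies, gas phase, geometries from B3LYP-D3(BJ)/def2-SVP throughout. The barrier of this step: 15.5 kcal/mol at B3LYP-D3(BJ)/def2-SVP; 18.7 kcal/mol at ωB97M-V/def2-TZVP; the move, +3.2 kcal/mol. The class's own record, 44 steps computed alike: a median move of +3.5 kcal/mol, eight of ten from +2.9 kcal/mol to +6.3 kcal/mol: this step lies inside that span. Add the class's median to a barrier at B3LYP-D3(BJ)/def2-SVP: in eight of ten or more of these steps the sum lay within 2.8 kcal/mol of the barrier at ωB97M-V/def2-TZVP; on a next step of the class allow for as much. This step's own sum, 19.0 kcal/mol, misses its barrier at ωB97M-V/def2-TZVP by 0.3 kcal/mol: within the allowance; with nothing added the two barriers lie 3.2 kcal/mol apart; this step is one of the 44 steps counted.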